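`C[C:6](=[O:7])[C:4](c1cccnc1)=[C:10]=[O:8].[CH2:2]=[O:1]>>C[C:6]1=[C:4](c2cccnc2)[C:10](=[O:8])[O:1][CH2:2][O:7]1`

`CC(=O)OC[C:4](=[C:10]=[O:8])[C:6](C)=[O:7].[CH2:2]=[O:1]>>CC(=O)OC[C:4]1=[C:6](C)[O:7][CH2:2][O:1][C:10]1=[O:8]`

As drawn, from left to right, either reaction is a [4+2] cycloaddition of an alpha-oxoketene with a carbonyl compound to a 1,3-dioxin-4-one.

Same in the 3-pyridyl member and the acetoxymethyl member: the partner is formaldehyde, C2 double-bonded to O1, and the other molecule is an alpha-oxoketene. In that molecule C4 carries the ketene unit, C10 double-bonded to O8, and an acetyl group, whose carbonyl is C6 and O7. The chain O7, C6, C4, C10 adds across the formaldehyde. Two bonds form, the same ones in both reactions: O7-C2 and C10-O1. No bond breaks outright as drawn. O7-C6 drops to a single bond, C4-C10 drops to a single bond, C2-O1 drops to a single bond, and C6-C4 rises to a double bond. The one difference is the group on C4: a pyridine ring joined through its ring carbon in the 3-pyridyl member, an acetoxymethyl group joined through its methylene carbon in the acetoxymethyl member. C4 is in neither new bond. It sits directly next to C10, the atom that bonds to O1. Each product is a six-membered ring of C6, C4, C10, O1, C2 and O7, with O8 as the carbonyl oxygen on C10, the methyl on C6, and the varied group on C4.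

All barriers here are electronic energies in the gas phase; for either member a barrier is the height above the separated molecules; the energies at both levels rest on the geometries optimised at B3LYP-D3(BJ)/def2-SVP; two barriers that lie 1.0 kcal/mol or less apart count as too close to call.

For the 3-pyridyl member the barrier at M06-2X/def2-TZVP is 6.9 kcal/mol, for the acetoxymethyl member it is 8.4 kcal/mol; the gap is 1.5 kcal/mol, and the lower barrier is the 3-pyridyl member's.

The barriers at ωB97M-V/def2-TZVP are 4.8 kcal/mol for the 3-pyridyl member and 7.0 kcal/mol for the acetoxymethyl member; the gap is 2.2 kcal/mol, and the lower barrier is the 3-pyridyl member's.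

The 3-pyridyl member's barrier moves by -2.1 kcal/mol from M06-2X/def2-TZVP to ωB97M-V/def2-TZVP, the acetoxymethyl member's by -1.4 kcal/mol; the gap between the two, counted as the acetoxymethyl member's barrier less the 3-pyridyl member's, changes from +1.5 kcal/mol to +2.2 kcal/mol, by 0.7 kcal/mol.

Across 628 counted pairs of 377 reactions in this class, a barrier's move has a median size of 1.3 kcal/mol, a gap's move one of 0.3 kcal/mol, and eight of ten gaps move by no more than 0.6 kcal/mol; among the 302 pairs with a called gap at M06-2X/def2-TZVP the order is the same at ωB97M-V/def2-TZVP for 245, the other way round for none and too close to call for 57; this pair is one of those counted.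

If a further pair of this class is in question, the gap at ωB97M-V/def2-TZVP is estimated as the gap at M06-2X/def2-TZVP, plus or minus 0.6 kcal/mol in eight cases of ten; a barrier by itself moves by 1.3 kcal/mol in the median, at least twice as far as a gap (0.3 kcal/mol); how true either level is lies outside these numbers.

Worked on this pair: a move of 0.7 kcal/mol, beyond the 0.6 kcal/mol that eight of ten keep; the 3-pyridyl member has the lower barrier at M06-2X/def2-TZVP and at ωB97M-V/def2-TZVP alike: the order holds.

How often such an estimate holds was counted on some computed cases of the class; for further cases it may hold less often.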